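`C[C:2](C)=[N:7]N[C:6](O)=[O:4]`

Two methyl groups sit on C2 and a hydroxyl group sits on C6 in the reaction as drawn: `C[C:2](C)=[N:7]N[C:6](O)=[O:4]>>C[C:2]1(C)[O:4][C@:6]2(O)N[N:7]21`. Sorted by what happens to the bonds, this step stands with steps that start from one molecule, from two public data sets, recomputed alike, in which likewise a carbon-nitrogen bond forms, a carbon-oxygen bond forms, a carbon-nitrogen double bond becomes a single bond and a carbon-oxygen double bond becomes a single bond. The sorting looks at the changing bonds and at which of them share an atom, at nothing beyond in the molecule; the members hold up to 8 non-hydrogen atoms. The reactant is an open-chain hydrazone, with C2 as the carbon end of the double bond C2-N7. N7 has one other neighbour, a nitrogen bearing hydrogen, and that nitrogen links N7 to C6. C6 is the carbon of a carbamic acid group, with O4 as its doubly bonded oxygen and the hydroxyl group as its second oxygen. As drawn, C2 and C6 each have three neighbours and N7 has two. One molecule reacts with itself here: C6-N7 forms and C2-O4 forms, while C6-O4 drops to a single bond and C2-N7 drops to a single bond. The product is bicyclic, and a three-membered ring of C6, N7 and the nitrogen bearing hydrogen shares the C6-N7 bond with a four-membered ring of C2, O4, C6 and N7. C2 now bears O4, N7 and its two methyl groups. C6 has four neighbours and is drawn with a defined configuration, and N7 has three neighbours, all of them ring atoms. Both barriers are electronic energies in the gas phase, counted from the minimum at the reactant end of the path, on geometries from B3LYP-D3(BJ)/def2-SVP. 72.8 kcal/mol at M06-2X/def2-TZVP, 69.8 kcal/mol at ωB97M-V/def2-TZVP: this step's barrier moves by -3.0 kcal/mol between the two. The 36 steps of its class computed alike show -1.5 kcal/mol in the median for that change, eight of ten between -2.5 kcal/mol and -0.4 kcal/mol: this step lies under the lower end of that span. Take the barrier at M06-2X/def2-TZVP of a next step computed alike and add the median of its class; the barrier at ωB97M-V/def2-TZVP should lie within 1.1 kcal/mol of that: it held in eight of ten or more of these steps. Two distances for this step: 3.0 kcal/mol between its barriers at M06-2X/def2-TZVP and at ωB97M-V/def2-TZVP as they stand, 1.5 kcal/mol once the median is added (71.3 kcal/mol): the latter is outside the allowance. This step belongs to the 36 steps counted.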